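How far apart do the two reacting carbons stand at the transition state of this step? The step as drawn is `c1coc(c1)C(N(C[CH:7]=[CH2:9])c1[c:5]c(ccn1)-c1oc2cccnc2n1)=O>>c1oc(cc1)C(=O)N1c2nccc(-c3nc4ncccc4o3)[c:5]2[CH2:9][CH:7]C1`. As drawn, the step is a closure of a six-membered ring by an aryl radical onto an allyl group.

In the reactant, C5 is a carbon of the pyridine ring; it bears no hydrogen and carries the radical centre. One ring neighbour of C5 bears the amide nitrogen, and the other bears the fused bicyclic heteroaryl group. The amide nitrogen carries a carbonyl group with a furan ring on it, and also the allyl group, in which a methylene is bonded to C7. C7 and the terminal methylene carbon C9 share the double bond. C9-C5 is the new bond. C9-C7 turns into a single bond, and the product has its radical centre on C7. The new ring of the product holds the amide nitrogen, the methylene next to it, C7, C9, C5 and the pyridine carbon that bears the nitrogen.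

What, then, does the transition state look like, and how long are the two bonds at C9 there? The computed structure shows C9-C5 measuring 2.35 Å at the transition state, beside a C9-C7 distance of 1.34 Å at the saddle. For comparison, the drawn double bond shows C9-C7 measuring 1.32 Å at the reactant end of the path. The drawn single bond shows C9-C7 of length 1.49 Å at the end of the path, next to C9-C5 at 1.51 Å at the product end.

How high is the step, and where does it finish? The source of energies and structures is a neural network potential named OrbMol v2. For the energies, the measure is gas-phase free energy (298 K, 1 atm, Grimme's treatment of low modes), from the reactant-side minimum. The ring closure faces a barrier that comes to 3.9 kcal/mol. The calculation assigns it a -37.2 kcal/mol reaction energy from start to end of the path. The barrier is that of a single initial conformer. The potential approximates ωB97M-V with def2-TZVPD.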